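Start with the groups on and next to the reacting atoms in the reaction as drawn: `C[N+:8](=[CH2:7])[N-:6]C(=O)C(F)(F)F.Fc1ccc([C:1]#[CH:5])cc1>>C[N:8]1[CH2:7][C:1](c2ccc(F)cc2)=[CH:5][N:6]1C(=O)C(F)(F)F`. The step drawn here, read from left to right, is a 1,3-dipolar cycloaddition of an azomethine imine to an alkyne. In the azomethine imine, N8 stands in the middle of a chain of three atoms. It carries the formal positive charge and a methyl group, and it is double-bonded to C7, a methylene end with two hydrogens. N6, on the other side of N8, carries the formal negative charge and a trifluoroacetyl group, whose carbonyl carbon is bonded straight to N6. The alkyne is terminal: C1 carries a benzene ring with a fluorine para to the alkyne, and C5 carries one hydrogen. Two bonds form: C7-C1, which joins the methylene end to the carbon bearing the aryl ring, and N6-C5, which joins the acylated nitrogen to the carbon bearing the hydrogen. C7-N8 drops to a single bond. C1-C5 goes from a triple bond to a double bond. The product is a ring of five atoms, N8, C7, C1, C5 and N6, with no formal charge on any atom. Each ring nitrogen now has three single bonds: N8 to its methyl group, C7 and N6; N6 to the acyl carbon, C5 and N8. As its zero a barrier has the separated molecules; the barriers told here are electronic energies, all at B3LYP-D3(BJ)/def2-SVP; every structure stays as optimised in the gas phase; a solvent model changes the energy alone. This step's barrier is 7.6 kcal/mol in the gas phase and 11.5 kcal/mol in a conductor-like polarizable continuum model of acetonitrile; the shift with the change of medium is +3.9 kcal/mol. Looking at all 187 counted steps of this class, the median of the shifts is +3.1 kcal/mol, and +1.7 kcal/mol to +5.7 kcal/mol is the span of eight in ten; this step, itself counted, lies within that span. Turning to a further step of this class, the barrier in the gas phase plus 3.1 kcal/mol serves as the estimate of the one in the conductor-like model of acetonitrile; that estimate has a margin of 2.6 kcal/mol, the farthest that the span runs from its median; the margin speaks of the shift alone and leaves open whether the continuum model is right; more than half of the median shift is margin here (2.6 kcal/mol of 3.1 kcal/mol): the direction carries to a further step, the size much less so. Worked through for this step, 7.6 kcal/mol plus 3.1 kcal/mol equals 10.7 kcal/mol, beside 11.5 kcal/mol computed in the conductor-like model of acetonitrile; the gap, 0.8 kcal/mol, lies inside the margin; the barrier in the gas phase, left as it is, lies 3.9 kcal/mol from the value computed in the conductor-like model of acetonitrile.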